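The bonds to make and break, named by their labels, stand in `COC(=O)[C:3](C#N)=[N+:5]=[N-:9].N#C[C:7]#[CH:2]>>COC(=O)[C@@:3]1(C#N)[N:5]=[N:9][C:7](C#N)=[CH:2]1`. The step drawn here, read from left to right, is a 1,3-dipolar cycloaddition of a diazo compound to an alkyne.

Which bonds change between the labelled atoms? Two bonds form: C3-C2 and N9-C7. The drawing shows none that breaks. C3-N5 drops to a single bond. The triple bond C2-C7 becomes a double bond. N5-N9 is drawn as a double bond on both sides of the arrow.

What does the diazo compound bring to these changes? In `COC(=O)[C:3](C#N)=[N+:5]=[N-:9]`, the reacting carbon C3 carries a methyl ester group and a cyano group, beside its double bond to N5. N5 bears the formal positive charge. N9, the terminal atom of the chain, bears the formal negative charge.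

What does the alkyne bring? In `[CH:2]#[C:7]C#N`, C7 carries a cyano group and C2 carries a hydrogen atom. Its two ends are different. The step as drawn joins C2, the end with the hydrogen, to C3, and it joins C7, the end with the cyano group, to N9.

Which atoms meet at the saddle point? C3, N5, N9, C7 and C2 form a ring of five atoms there, and in the transition state the ester's carbonyl group is s-trans to the reacting C3-N5 double bond.

What is new in the product? `COC(=O)[C@:3]1(C#N)[CH:2]=[C:7](C#N)[N:9]=[N:5]1` holds a ring of five atoms, closed by the two new bonds, and its drawing carries neutral atoms throughout. C3 now bears the ester group, the cyano group, N5 and C2, and it is a stereocentre as drawn. C7 now bears N9 beside its cyano group, and C2 still bears its hydrogen.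

Counted from the separated molecules: electronic energies, gas phase, geometries from B3LYP-D3(BJ)/def2-SVP throughout. This step's barrier is 16.5 kcal/mol at B3LYP-D3(BJ)/def2-SVP and 19.2 kcal/mol at B3LYP-D3(BJ)/def2-TZVP: it moves by +2.7 kcal/mol. The 226 steps of its class computed alike show +2.8 kcal/mol in the median for that change, eight of ten between +1.8 kcal/mol and +4.6 kcal/mol: this step lies inside that span. What to allow for on a next step of this class computed alike: 1.8 kcal/mol around the barrier at B3LYP-D3(BJ)/def2-SVP with the class's median added, as in eight of ten or more of these steps. This step's own sum, 19.3 kcal/mol, misses its barrier at B3LYP-D3(BJ)/def2-TZVP by 0.1 kcal/mol: within the allowance.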